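`C/[C:8](N)=[C:4](/N)[CH:6]=[C:3](N)N`

What sits on the reacting atoms of this chain, before anything is claimed about them? C8 carries a methyl group and an amino group. Its neighbour C4 carries one amino group. C6 carries only a hydrogen, and C3 at the far end carries two amino groups. The reaction as drawn is `C/[C:8](N)=[C:4](/N)[CH:6]=[C:3](N)N>>C[C:8]1(N)[C:3](N)(N)[CH:6]=[C:4]1N`. The reactant has its double bonds between C8 and C4 and between C6 and C3, and the chain of C8, C4, C6 and C3 has C8 and C3 as its two ends. What must change can be read from the drawing. C3-C8 forms and closes a four-membered ring. C4-C8 drops to a single bond, C4-C6 rises to a double bond, and C3-C6 drops to a single bond. One bond forms and none breaks.

From these structures alone, what would one expect? The forecaster pictured a thermal electrocyclic ring closure of the diene. It reasoned that one new bond and no broken bond should mean a single concerted motion through one transition state. The forecaster argued that closing a diene to a four-membered ring should be costly in itself. It thought that the amino groups would raise the occupied orbitals of the diene and make closure easier. It concluded that the barrier should lie somewhat below that of the unsubstituted diene. The forecaster expected C3 and C8 to lose their conjugation on turning tetrahedral. It inferred that the product would be uphill or near thermoneutral, and that the transition state should be late with the ring largely formed.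

Each of these claims can be tested, but what has to be settled first? One thing is the meaning of an energy: what follows is electronic energy at B3LYP-D3(BJ)/def2-SVP in the gas phase wherever nothing else is named, with each barrier counted from the minimum at the reactant end of the path. Another is a yardstick for how far a bond has changed: by bond order is meant the Wiberg bond order in the IAO basis, by charge the IAO charge.

Now the path itself, and the one distance that matters most, the gap between the two ends of the chain. Where do the atoms stand near the start of the stretch in which the bonds change? Here the calculation supplies a first point: at 2% of the stretch of the path in which the bonds change the electronic energy at B3LYP-D3(BJ)/def2-SVP in the gas phase is 30.6 kcal/mol above the minimum at the reactant end of the path, with C3-C8 at 2.65 Å (bond order 0.09).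

How high is the pass that has to be crossed? The saddle point stands at a 40.2 kcal/mol barrier in electronic energy above the minimum at the reactant end of the path at B3LYP-D3(BJ)/def2-SVP in the gas phase, beside a 41.3 kcal/mol barrier in electronic energy above the minimum at the reactant end of the path at ωB97M-V/def2-TZVP//B3LYP-D3(BJ)/def2-SVP in the gas phase. On the height, the blind forecast of 36.0 kcal/mol for the barrier in electronic energy above the minimum at the reactant end of the path at B3LYP-D3(BJ)/def2-SVP in the gas phase lies 4.2 kcal/mol under the calculated value.

Height alone leaves the place of the saddle point open, so where on the stretch does it sit? The transition state lies at 46% of the stretch of the path in which the bonds change. And the new bond C3-C8, what is its own midpoint? C3-C8 reaches half of its change at 54% of that stretch. Concerning the place of the saddle point, the blind forecast that the transition state would be late does not hold: judged by how far the bond changes have come, the transition state is early.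

What of the course of the bond changes over the whole stretch? The forecast that the path would run in one stage holds: along the path the bonds change in one stage.

One more look at the same gap is needed on the far side of the saddle point, to see what the ring looks like there. In the calculation, the next point to inspect is this one: at 75% of the stretch of the path in which the bonds change the electronic energy at B3LYP-D3(BJ)/def2-SVP in the gas phase is 32.8 kcal/mol above the minimum at the reactant end of the path, with C3-C8 at 1.89 Å (bond order 0.69). At 75% of that stretch the path is not yet at its end: the energy there lies 17.5 kcal/mol above the minimum at the product end of the path. The calculation gives a 15.3 kcal/mol reaction energy in electronic energy between the minima at the two ends of the path at B3LYP-D3(BJ)/def2-SVP in the gas phase.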